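Which bonds change when this chlorophenyl cyclohexadiene rearranges, and what margin do I keep on a barrier of its kind?

Let us begin with the drawing, `Clc1ccccc1[C:6]1=[CH:2][CH:5]=[CH:3]C[CH2:4]1>>Clc1ccccc1[C:6]1=[CH:4]C[CH2:3][CH:5]=[CH:2]1`, and with what sits at the reacting atoms. An ortho-chlorophenyl group sits on C6, the one ring carbon that bears no hydrogen. C6 has C4 as its neighbour on one side and C2 on the other. C4 bears two hydrogens, and one of them is the named H4. Each of C2, C5 and C3 bears one hydrogen. An unlabelled methylene carbon links C4 to C3. The step drawn here, read from left to right, is a [1,5]-sigmatropic hydrogen shift.

Now take the reactant as a whole. It is a cyclohexadiene, a ring of six carbon atoms carrying two double bonds. Those double bonds are C6-C2 and C5-C3, and the single bond C2-C5 joins them, which places C6 at one end of the diene and C3 at the other. C4 and the unlabelled methylene carbon are the saturated part of the ring.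

The hydrogen H4 is the atom that changes its place. The H4-C4 bond breaks and the H4-C3 bond forms. In the same step C4-C6 rises to a double bond and C2-C5 rises to a double bond, while C6-C2 drops to a single bond and C5-C3 drops to a single bond. The unlabelled methylene carbon keeps its two hydrogens and its two ring bonds as drawn, and no bond of the aryl ring stands among those that change.

What is new in the product, `Clc1ccccc1[C:6]1=[CH:4]C[CH2:3][CH:5]=[CH:2]1`, is a methylene group at C3 that holds H4, a diene running from C4 to C5, and the chlorophenyl group on C6 as an inner carbon of that diene.

Both barriers count from the reactant at its lowest located minimum, at B3LYP-D3(BJ)/def2-SVP, with geometries and harmonic frequencies of that level, as an ideal gas at 298.15 K and 1 atm; in this class one molecule passes through the saddle point. Added here are the changes in zero-point energy and thermal enthalpy and the entropy term, which is minus the temperature times the change in entropy. This reaction's barrier: 44.7 kcal/mol in electronic energy, 41.5 kcal/mol in free energy; the correction is -3.2 kcal/mol. In the 610 reactions counted for this class the median correction is -1.9 kcal/mol, four in five from -2.9 kcal/mol to -1.1 kcal/mol; here it lies under that range. For a further reaction of the class: its electronic barrier less 1.9 kcal/mol, margin 1.0 kcal/mol: enough in at least four of five counted reactions. Here: 42.8 kcal/mol with the median correction, 41.5 kcal/mol by the calculation: 1.3 kcal/mol apart, outside the margin.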